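I start with what the forecaster had in hand. It saw the two drawn molecules, the bonds that change, the method and the medium. It saw no energy, no length, no bond order. Let me fix the names: partner A is `C[CH:4](C)[CH2:9]N`, which bears H9, C4, H4 and C9, and partner B is `N[CH:5]=[O:3]`, which bears O3 and C5.

I read the drawing myself. H4 sits on C4, the carbon that carries two methyl groups. H9 sits on C9, the carbon that carries the amino group. C5 and O3 are the carbonyl pair of the other molecule. C5-H4 forms. O3-H9 forms. H4-C4 breaks, and H9-C9 breaks. C4-C9 rises to a double bond, and C5-O3 drops to a single bond. At the saddle point the reacting atoms close a ring of six atoms. Two hydrogens pass from one molecule to the other in this step.

Now the forecaster's line of thought. The forecaster pictured H4 as hydride-like and H9 as proton-like. It reasoned that making a carbon-carbon double bond out of two alkyl positions should be costly. The forecaster thought that the amide carbonyl would give back little on taking up the two hydrogens, because its nitrogen lone pair should stabilise it. The forecaster concluded that the step should be strongly endothermic. From there it reasoned that the transition state would lie past the midpoint and would be late. The forecaster argued that the amino group and the methyl groups could only trim the barrier. It judged a transfer of two hydrogens between closed-shell partners, one of them saturated, to be intrinsically demanding, and that judgement should set its figure for the barrier. For the geometry, the forecaster expected H4 to be well detached from C4. It expected O3-H9 to be fairly far along, since oxygen was thought to be a hard receiver.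

I go to the calculation, geometry to begin with. I take the hydride side. The optimised reactant has H4-C4 at 1.10 Å at the reactant end of the path. At the saddle point I find H4-C4 at 1.47 Å at the transition state. On this stretch, the forecast of 1.45 Å for H4-C4 is 0.02 Å shorter than the calculated value and counts as a hit.

Then the oxygen side. The same structure has O3-H9 at 1.25 Å, and the path ends with O3-H9 at 0.98 Å at the product end of the path. The blind forecast of 1.15 Å for O3-H9 at the transition state is 0.10 Å shorter than the calculated value and counts as a hit.

How far have the bonds come? I need a convention: by bond order is meant the Wiberg bond order in the IAO basis, by charge the IAO charge, at B3LYP-D3(BJ)/def2-SVP. For the two bonds of H4, H4-C4 has covered 63% of the way to its product bond order at the transition state, and C5-H4 has covered 62% of the way to its product bond order. For the two bonds of H9, O3-H9 and H9-C9 are about equally far along at the transition state. Over the set, on average the four forming and breaking bonds stand at 57% of their change in bond order at the transition state. The calculation also assigns a synchronicity of 0.93 at the transition state, and the path has a single stage. As to where the saddle point lies on the path, the blind forecast that the transition state would be late does not hold: the saddle point is central.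

Last, the energy. A word on bookkeeping: what follows is electronic energy at M06-2X/def2-TZVP on geometries from B3LYP-D3(BJ)/def2-SVP in the gas phase wherever nothing else is named, with each barrier counted from the complex of the two partners. The two ends of the path are separated by a reaction energy in electronic energy between the minima at the two ends of the path at M06-2X/def2-TZVP//B3LYP-D3(BJ)/def2-SVP in the gas phase that comes to 21.6 kcal/mol. The climb comes out as a barrier of 71.6 kcal/mol in electronic energy above the complex of the two partners at M06-2X/def2-TZVP//B3LYP-D3(BJ)/def2-SVP in the gas phase. Set against that number, the blind forecast of 55.0 kcal/mol for the barrier in electronic energy above the complex of the two partners at M06-2X/def2-TZVP//B3LYP-D3(BJ)/def2-SVP in the gas phase lies 16.6 kcal/mol under the calculated value.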